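Start with the drawing. `O=CC=C=CC=O` is an allene with a formyl group on each end. In the numbering of path 1 it reads `O=CC=C=[CH:4][CH:6]=[O:5]`: C4 is an allene end, and the formyl carbon C6 sits right on it, with O5 and its hydrogen (the former H6). In the numbering of path 2 it reads `O=C[CH:9]=[C:7]=[CH:4][CH:6]=O`: C7 is the central allene carbon, and C9, the other end, carries the second formyl group. Both paths cut the same bond. C6-C4 breaks in each, and the two part company over where C6 goes.

Path 1 is `O=CC=C=[CH:4][CH:6]=[O:5]>>[O+:5]#[C-:6].O=CC=C=[CH2:4]`. Here C6-H6 breaks, C4-H6 forms and C6-C4 breaks. H6 moves from the formyl carbon onto C4, and C6 leaves with O5 as carbon monoxide, `[C-]#[O+]`. What stays behind is the allene aldehyde `C=C=CC=O`.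

Path 2 is `O=C[CH:9]=[C:7]=[CH:4][CH:6]=O>>O=C[CH:9]([C:7]#[CH:4])[CH:6]=O`. The formyl group moves as a whole from one allene end to the other: C6-C9 forms and C6-C4 breaks. C9-C7 drops to a single bond and C4-C7 rises to a triple bond. The product `[CH:4]#[C:7][CH:9](C=O)[CH:6]=O` has both formyl groups on C9, with an alkyne beside them.

From the structures alone, the forecaster reasoned that a hydrogen shift out of an aldehyde would be very costly. It thought that C4 would be a poor place for the hydrogen to land. The forecaster thought that the migrating formyl group of path 2 would stay partly bonded to both allene ends. It argued that the aldehyde already on C9 should help at that carbon. The forecaster expected that path 2 would have the lower barrier by a clear gap.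

First, how the energies are counted: barriers are counted from the minimum at the reactant end of the path; unless something else is named they are given in electronic energy, in the gas phase, at ωB97M-V/def2-TZVP//B3LYP-D3(BJ)/def2-SVP. Now the order of the two paths. The blind forecast that path 2 would have the lower barrier holds: the barrier in electronic energy above the minimum at the reactant end of the path at ωB97M-V/def2-TZVP//B3LYP-D3(BJ)/def2-SVP in the gas phase on path 2, 59.9 kcal/mol, is lower than that on path 1, 76.2 kcal/mol. As for the size of the gap, the blind forecast of 20.0 kcal/mol for the gap by which path 2 would lie below the other, both barriers taken in electronic energy above the minimum at the reactant end of the path at ωB97M-V/def2-TZVP//B3LYP-D3(BJ)/def2-SVP in the gas phase, came out 3.7 kcal/mol too large.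

Path 2 is favoured over path 1, of the paths computed. Set side by side, the barrier in electronic energy above the minimum at the reactant end of the path at ωB97M-V/def2-TZVP//B3LYP-D3(BJ)/def2-SVP in the gas phase of path 2 lies 16.3 kcal/mol below that of path 1.

What separates the two transition states? Two terms need fixing before that question can be taken up: by bond order is meant the Wiberg bond order in the IAO basis, by charge the IAO charge, at B3LYP-D3(BJ)/def2-SVP.

At the transition state of path 1, three of the four named atoms form a ring, and a bond that changes lies outside it. The optimised structure has lengths of 1.89 Å for C4-H6 and 1.09 Å for C6-H6 and 2.25 Å for C6-C4 at the transition state of path 1. At the transition state of path 1, C6-C4 is further along than C4-H6, and at the transition state of path 1, C6-C4 is further along than C6-H6. The transition state of path 1 is early. The two ends of the parting bond carry 0.27 e on C6 at the transition state of path 1 and -0.40 e on C4.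

On path 2 the reacting atoms form a ring of four atoms. Here the calculation finds lengths of 2.15 Å for C6-C9 and 2.12 Å for C6-C4 at the transition state of path 2. At the transition state of path 2, C6-C4 is further along than C6-C9. The transition state of path 2 is central. The same two atoms carry 0.31 e on C6 at the transition state of path 2 and -0.24 e on C4.

Then the products at the far end of each path. The reaction energy in electronic energy between the minima at the two ends of the path at ωB97M-V/def2-TZVP//B3LYP-D3(BJ)/def2-SVP in the gas phase on path 1, -1.9 kcal/mol, is lower than that on path 2, 9.9 kcal/mol.

The geometry step has figures of its own. Read from it alone, there is a barrier on path 1 of 74.5 kcal/mol in electronic energy above the minimum at the reactant end of the path at B3LYP-D3(BJ)/def2-SVP in the gas phase. Beside it stands a barrier on path 2 of 60.2 kcal/mol in electronic energy above the minimum at the reactant end of the path at B3LYP-D3(BJ)/def2-SVP in the gas phase.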